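Student: If a paper quotes one barrier for this fragmentation, how high is that barrier at the other levels tried on the same saddle point?

Tutor: Let us read the structures before any number. The starting molecule is `O=[C:2]([C:4]#[CH:5])[C@H:3]1C[NH:6]1`. C3 is a carbon of a three-membered ring that also holds N6 and a methylene group. N6 carries H6. Outside the ring, C3 is bonded to the carbonyl carbon C2, and C2 in turn carries the alkyne C4-C5, whose end C5 bears a hydrogen of its own.

The products are `C1[N:6]=[CH:3]1` and `O=[C:2]=[C:4]=[CH2:5]`. Comparing the drawings, N6-H6 breaks and C5-H6 forms, so H6 travels from the nitrogen to the alkyne end. C2-C3 breaks, and that cut separates the two fragments. In the ring fragment C3-N6 rises to a double bond. In the chain C2-C4 rises to a double bond, while the triple bond C4-C5 becomes a double bond. At the saddle point the reacting atoms form a ring of six atoms: C5, H6, N6, C3, C2 and C4.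

The saddle point and the minima on both sides were optimised at B3LYP-D3(BJ)/def2-SVP, and the other levels are single points on those structures. How high is the climb at each level, and how does the reaction energy come out? A word on conventions: what follows is electronic energy at B3LYP-D3(BJ)/def2-SVP in the gas phase wherever nothing else is named, with each barrier counted from the minimum at the reactant end of the path.

For the barriers, with the saddle point and the minima on both sides kept as optimised at B3LYP-D3(BJ)/def2-SVP, the barrier in electronic energy above the minimum at the reactant end of the path in the gas phase comes to 48.4 kcal/mol at B3LYP-D3(BJ)/def2-SVP, 49.2 kcal/mol at B3LYP/def2-SVP and 57.7 kcal/mol at M06-2X/def2-TZVP.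

Now the reaction energies. The geometry's own level yields a reaction energy of 30.3 kcal/mol in electronic energy between the minima at the two ends of the path at B3LYP-D3(BJ)/def2-SVP in the gas phase. Next stands a reaction energy of 29.5 kcal/mol in electronic energy between the minima at the two ends of the path at B3LYP/def2-SVP//B3LYP-D3(BJ)/def2-SVP in the gas phase. The third level has a reaction energy of 35.4 kcal/mol in electronic energy between the minima at the two ends of the path at M06-2X/def2-TZVP//B3LYP-D3(BJ)/def2-SVP in the gas phase.

What remains is each difference against the geometry's own level. For the dispersion term, at B3LYP-D3(BJ)/def2-SVP, in electronic energy, the D3(BJ) dispersion term moves the barrier, counted from the minimum at the reactant end of the path, by 0.9 kcal/mol, which counts as about the same. For the third level, in electronic energy in the gas phase, the change from B3LYP-D3(BJ)/def2-SVP to M06-2X/def2-TZVP//B3LYP-D3(BJ)/def2-SVP raises the barrier, counted from the minimum at the reactant end of the path, by 9.3 kcal/mol.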